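`C[CH2:4][N+:2]([C@@]1(N)C[CH-:6]1)=[CH2:7]`

C6-C4 has to be made and C4-N2 has to be broken in `C[CH2:4][N+:2]([C@@]1(N)C[CH-:6]1)=[CH2:7]>>C[CH2:4][CH:6]1CC1(N)[N:2]=[CH2:7]`. Sorted by what happens to the bonds, this step stands with steps that start from one molecule, from a public data set, recomputed alike, in which likewise a carbon-carbon bond forms and a carbon-nitrogen bond breaks. The class takes in which changing bonds share an atom and leaves out all else in a structure; in size the members go up to 10 non-hydrogen atoms.

What does the starting molecule hold? It is a three-membered carbon ring with a nitrogen substituent. N2 bears the formal positive charge and three neighbours: C4, a ring carbon, and C7, a methylene end joined to N2 by a double bond. C4 is the methylene carbon of an ethyl group, with two hydrogens and a methyl group on it.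

What sits on the ring? The ring carbon bonded to N2 carries no hydrogen, and its fourth bond goes to an amino group. The other two ring members are a plain methylene and C6, which bears one hydrogen and the formal negative charge. The molecule is neutral overall, with its two formal charges on atoms two bonds apart.

Where do the reacting atoms stand? C4 is bonded to N2, and C6 lies one ring carbon away from N2. The ethyl group passes from nitrogen to carbon across that ring carbon.

What is new in the product? C6-C4 is a new bond, so C6 is a neutral ring carbon bearing an ethyl group. N2, now neutral, is bonded to the ring carbon and C7.

Barriers from the minimum at the reactant end of the path, in electronic energy, in the gas phase, on geometries optimised at B3LYP-D3(BJ)/def2-SVP. The barrier of this step: 35.7 kcal/mol at B3LYP/def2-SVP; 34.9 kcal/mol at B3LYP-D3(BJ)/def2-SVP; the move, -0.8 kcal/mol. The 155 steps of its class computed alike show +0.3 kcal/mol in the median for that change, eight of ten between -0.3 kcal/mol and +0.8 kcal/mol: this step lies under the lower end of that span. In the median the class hardly moves, by +0.3 kcal/mol: what matters is the allowance; the barrier at B3LYP-D3(BJ)/def2-SVP of a next step computed alike is estimated by its barrier at B3LYP/def2-SVP with the class's median added, give or take 0.6 kcal/mol: eight of ten or more of the counted steps lay inside. This step itself: 35.7 kcal/mol at B3LYP/def2-SVP against 34.9 kcal/mol at B3LYP-D3(BJ)/def2-SVP, 0.8 kcal/mol apart; with the median added 36.0 kcal/mol, 1.1 kcal/mol apart: outside the allowance; for this one step adding the median widens the miss. This step belongs to the 155 steps counted.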